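`N#CC[C:9](CC#N)=[S+:3][O-:4].CC(=O)[C:8]#[CH:6]`

We begin with the ring of five reacting atoms at the saddle point, C9, S3, O4, C6 and C8, and with the step they belong to: `N#CC[C:9](CC#N)=[S+:3][O-:4].CC(=O)[C:8]#[CH:6]>>CC(=O)[C:8]1=[CH:6][O:4][S:3][C:9]1(CC#N)CC#N`. As drawn, from left to right, this step is a 1,3-dipolar cycloaddition of a sulfine (a thiocarbonyl oxide) to an alkyne.

Let us read the left side of the board. C9 carries two methylene arms, each ending in a cyano group, and a double bond to S3. S3 carries the formal positive charge and O4 the formal negative one. In the other molecule, C8 bears the acetyl group and C6 is the terminal alkyne carbon with its hydrogen. Reading across to the product, C9-C8 forms and O4-C6 forms. C9-S3 drops to a single bond and C8-C6 drops to a double bond.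

The saddle point and the minima on both sides are optimised at B3LYP-D3(BJ)/def2-SVP in the gas phase, and every other level we write up is a single point on those geometries. So our questions are these. How high is this saddle point? How far does that number differ from level to level? And what does the whole step release? Before we write anything down, unless something else is named, an energy here is an electronic energy at B3LYP-D3(BJ)/def2-SVP in the gas phase, and a barrier is counted from the separated molecules.

We take the shifts before any barrier, one level to a line. On the top line, in the calculation, going from B3LYP-D3(BJ)/def2-SVP to M06-2X/6-31G(d)//B3LYP-D3(BJ)/def2-SVP, in electronic energy in the gas phase, raises the barrier, counted from the separated molecules, by 3.2 kcal/mol. On the line below, with the basis set changed, going from B3LYP-D3(BJ)/def2-SVP to M06-2X/def2-TZVP//B3LYP-D3(BJ)/def2-SVP, in electronic energy in the gas phase, raises the barrier, counted from the separated molecules, by 12.1 kcal/mol. The third line returns to the basis set of the geometry's own level, and going from B3LYP-D3(BJ)/def2-SVP to PBE0-D3(BJ)/def2-SVP//B3LYP-D3(BJ)/def2-SVP, in electronic energy in the gas phase, moves the barrier, counted from the separated molecules, by 0.5 kcal/mol, which counts as about the same. The fourth line goes back to the basis set of the second, and going from B3LYP-D3(BJ)/def2-SVP to ωB97M-V/def2-TZVP//B3LYP-D3(BJ)/def2-SVP, in electronic energy in the gas phase, raises the barrier, counted from the separated molecules, by 12.1 kcal/mol. On the fifth line, with that basis set kept, going from B3LYP-D3(BJ)/def2-SVP to ωB97X-D/def2-TZVP//B3LYP-D3(BJ)/def2-SVP, in electronic energy in the gas phase, raises the barrier, counted from the separated molecules, by 15.3 kcal/mol.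

Now the barriers themselves, with the geometry's own level at the head and then the same order. With the saddle point and the minima on both sides kept as optimised at B3LYP-D3(BJ)/def2-SVP, the barrier in electronic energy above the separated molecules in the gas phase comes to 3.3 kcal/mol at B3LYP-D3(BJ)/def2-SVP, 6.4 kcal/mol at M06-2X/6-31G(d), 15.4 kcal/mol at M06-2X/def2-TZVP, 2.7 kcal/mol at PBE0-D3(BJ)/def2-SVP, 15.4 kcal/mol at ωB97M-V/def2-TZVP and 18.6 kcal/mol at ωB97X-D/def2-TZVP.

That leaves the energy of the whole step, from the two molecules on the left to the product on the right, and we keep the same order. For the whole step the calculation gives a reaction energy of -75.3 kcal/mol in electronic energy between the separate, relaxed molecules of the two sides at B3LYP-D3(BJ)/def2-SVP in the gas phase. Beside it we write a reaction energy of -78.6 kcal/mol in electronic energy between the separate, relaxed molecules of the two sides at M06-2X/6-31G(d)//B3LYP-D3(BJ)/def2-SVP in the gas phase, and then a reaction energy of -62.2 kcal/mol in electronic energy between the separate, relaxed molecules of the two sides at M06-2X/def2-TZVP//B3LYP-D3(BJ)/def2-SVP in the gas phase. The next line carries a reaction energy of -82.4 kcal/mol in electronic energy between the separate, relaxed molecules of the two sides at PBE0-D3(BJ)/def2-SVP//B3LYP-D3(BJ)/def2-SVP in the gas phase. The board closes with a reaction energy of -62.4 kcal/mol in electronic energy between the separate, relaxed molecules of the two sides at ωB97M-V/def2-TZVP//B3LYP-D3(BJ)/def2-SVP in the gas phase and a reaction energy of -59.8 kcal/mol in electronic energy between the separate, relaxed molecules of the two sides at ωB97X-D/def2-TZVP//B3LYP-D3(BJ)/def2-SVP in the gas phase.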